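`Br[C:4]#[N+:9][O-:1].[CH2:8]=[O:3]>>Br[C:4]1=[N:9][O:1][CH2:8][O:3]1`

`[CH:4]#[N+:9][O-:1].[CH2:8]=[O:3]>>[CH:4]1=[N:9][O:1][CH2:8][O:3]1`

Read from left to right, both reactions drawn here are of one class: each is a 1,3-dipolar cycloaddition of a nitrile oxide to a carbonyl group.

In both reactions the first molecule is a nitrile oxide, a chain of C4, N9 and O1 with a triple bond C4-N9, a positive formal charge on N9 and a negative formal charge on O1. In both, the second molecule is formaldehyde, with the double bond O3-C8. Two new bonds form, C4-O3 and O1-C8, and no bond breaks outright: C4-N9 drops to a double bond and O3-C8 drops to a single bond. The one group that is changed sits on C4: the bromo member carries a bromine atom there, the hydrogen member a hydrogen atom. C4 gains the new bond to O3, so the group stands directly on a reacting atom. Each product is a neutral five-membered ring of C4, N9, O1, C8 and O3, with C4 double-bonded to N9 and O1 and O3 joined through the methylene carbon C8.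

Both kinds of energy rest on the geometries computed at B3LYP-D3(BJ)/def2-SVP, and the harmonic frequencies are computed there too; for either member a barrier is the height above the separated molecules; the barriers are told at B3LYP-D3(BJ)/def2-SVP, in the gas phase, all of them; no lower barrier is named where the two lie within 1.0 kcal/mol; zero-point-corrected means that the zero-point energy of the harmonic vibrations is added to the electronic energy.

For the bromo member the barrier in electronic energy is 8.0 kcal/mol, for the hydrogen member it is 11.7 kcal/mol, a gap of 3.7 kcal/mol with the bromo member as the lower.

In the zero-point-corrected energy, the bromo member has a barrier of 9.7 kcal/mol and the hydrogen member one of 14.1 kcal/mol; the bromo member's is the lower by 4.4 kcal/mol.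

From electronic energy to the zero-point-corrected energy the bromo member's barrier moves by +1.7 kcal/mol and the hydrogen member's by +2.4 kcal/mol; the gap between the two, counted as the hydrogen member's barrier less the bromo member's, changes from +3.7 kcal/mol to +4.4 kcal/mol, by 0.7 kcal/mol.

Over 38 counted pairs, made of 39 reactions of this class, the sizes of the moves have these medians: 1.3 kcal/mol for a barrier, 0.6 kcal/mol for a gap; for eight of ten gaps the move is 0.8 kcal/mol or less; of the 33 pairs whose gap is called in electronic energy, the order is kept in the zero-point-corrected energy by 33, turned round by none and too close to call for none; this pair is among those counted.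

If a further pair of this class is in question, the estimate of the gap in the zero-point-corrected energy is the gap in electronic energy, to within 0.8 kcal/mol in eight cases of ten; the barriers themselves move at least twice as far: 1.3 kcal/mol in the median against 0.6 kcal/mol; how true the harmonic treatment is lies outside these numbers.

This pair's gap moves by 0.7 kcal/mol, within the 0.8 kcal/mol that eight of ten keep; the order of the two holds, with the bromo member the lower in electronic energy as in the zero-point-corrected energy.

How often such an estimate holds was counted on some computed cases of the class; for further cases it may hold less often.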